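Notes for later, one hydrogen shift. The step as drawn: `C1CC1C1([S@@H+:4][SiH2-:1])CC1>>C1CC1C1([S:4][SiH3:1])CC1`. On the left, S4 carries a formal plus charge and three substituents: Si1, H4 and a ring carbon. That ring carbon belongs to a three-membered ring and also bears a second three-membered ring as a substituent. Si1 carries a formal minus charge and two hydrogens of its own, with nothing else on it besides S4. On the right, Si1 has three hydrogens, S4 has two single bonds, and both formal charges are gone. The step drawn here, read from left to right, is a shift of a hydrogen from sulfur to silicon in the Lewis adduct of a silylene with a single thiol molecule, the second half of the insertion into the S-H bond, computed in the gas phase.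

So the list of changes is short: Si1-H4 forms and S4-H4 breaks. The rings and the ring carbon stay as drawn. Open questions for the saddle point: how long are these two bonds there, how far has each one come, and where between the two ends does the structure lie? Then: how high is the barrier, and where does the step end?

Two lengths frame the shift: S4-H4 at 1.35 Å at the reactant end of the path and Si1-H4 at 1.49 Å at the product end of the path. The saddle point has lengths of 1.64 Å for Si1-H4 and 1.63 Å for S4-H4 at the transition state.

Bond orders are Wiberg bond orders in the IAO basis and charges are IAO charges, at B3LYP-D3(BJ)/def2-SVP. In bond order, the saddle point has Si1-H4 with a bond order of 0.55 at the transition state and S4-H4 with a bond order of 0.42. How far has each bond come? Si1-H4 has covered 59% of the way to its product bond order, and S4-H4 has covered 58% of the way to its product bond order. Does one of them run ahead of the other? At the transition state, Si1-H4 and S4-H4 are about equally far along. And the position on the path? The transition state is central, and along the path the bonds change in one stage.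

The silicon-sulfur link is drawn single on both sides, so what does it look like mid-shift? The saddle point has Si1-S4 with a bond order of 0.76 at the transition state. Next, the two heavy atoms that lose their formal charges: how does the computed charge move on them? The reactant end has Si1 with a charge of -0.08 e at the reactant end of the path and S4 with a charge of 0.23 e. The saddle point has Si1 with a charge of 0.17 e at the transition state and S4 with a charge of -0.02 e.

Now the energies. Unless something else is named, barriers are counted from the minimum at the reactant end of the path and given in enthalpy, in the gas phase, at PBE0-D3(BJ)/def2-TZVP//B3LYP-D3(BJ)/def2-SVP. How high is the climb to that saddle point? The calculation gives a barrier of 12.5 kcal/mol in enthalpy above the minimum at the reactant end of the path at PBE0-D3(BJ)/def2-TZVP//B3LYP-D3(BJ)/def2-SVP in the gas phase. And where does the step end? The two ends of the path are separated by a -46.0 kcal/mol reaction energy in enthalpy between the minima at the two ends of the path at PBE0-D3(BJ)/def2-TZVP//B3LYP-D3(BJ)/def2-SVP in the gas phase.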